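`C[Si](C)(C)[C:5]1=[C:9](Cl)[CH2:4][N:8]=[N:3][CH2:6]1>>C[Si](C)(C)[C:5]([C:9](Cl)=[CH2:4])=[CH2:6].[N:8]#[N:3]`

`CC(C)O[C:5]1=[C:9](Cl)[CH2:4][N:8]=[N:3][CH2:6]1>>CC(C)O[C:5]([C:9](Cl)=[CH2:4])=[CH2:6].[N:8]#[N:3]`

Taken from left to right as drawn, the one reaction is a retro-Diels-Alder loss of dinitrogen from a 3,6-dihydropyridazine to a diene and so is the other.

One change separates the two structures: the trimethylsilyl group of the trimethylsilyl member is an isopropoxy group in the isopropoxy member. Silicon is the attached atom in the one, oxygen in the other. Left-hand side of each member: one molecule, a six-membered ring of four carbons and two nitrogens. Going round it: C5, C9, C4, N8, N3, C6, with C9-C5 and N3-N8 drawn double and a chlorine on C9. Right-hand side: two molecules, dinitrogen made of N3 and N8, and an open chain of four carbons, C4, C9, C5, C6. The bond changes are the same for both members. C4-N8 and C6-N3 are gone on the right-hand side. C4-C9 and C5-C6 are drawn single on the left and double on the right. C9-C5 drops to a single bond. N3-N8 rises to a triple bond. The changed group is on C5 on both sides. C5 is an end of both C9-C5 and C5-C6, so the group stands on an atom whose bonds change, and one bond from C6, which loses its bond to N3.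

Lower means further towards the negative; at 1.0 kcal/mol or less apart, two reaction energies are too close to call; the four reaction energies are electronic energies, computed at B3LYP-D3(BJ)/def2-SVP; a reaction energy is, for both members, the difference between the separate, relaxed molecules of the two sides, left-hand side subtracted from right-hand side; in the solvent model no structure is relaxed again: reactants and products stand as optimised in the gas phase.

In the gas phase the trimethylsilyl member shows a reaction energy of -27.6 kcal/mol, the isopropoxy member one of -34.0 kcal/mol; the two differ by 6.4 kcal/mol, with the isopropoxy member the lower.

In a conductor-like polarizable continuum model of toluene, -25.7 kcal/mol is computed as the reaction energy of the trimethylsilyl member, -32.3 kcal/mol as that of the isopropoxy member: the isopropoxy member is lower in reaction energy by 6.6 kcal/mol.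

The difference, the isopropoxy member's reaction energy less the trimethylsilyl member's, is itself a reaction energy: that of a formal exchange, the isopropoxy member's reaction run forwards and the trimethylsilyl member's run backwards.

The shifts from the gas phase to the conductor-like model of toluene are +1.9 kcal/mol (the trimethylsilyl member) and +1.7 kcal/mol (the isopropoxy member); the difference between the two changes by 0.2 kcal/mol, from -6.4 kcal/mol to -6.6 kcal/mol.

In this class, where 315 pairs of 253 reactions are counted, the median sizes are 1.7 kcal/mol for the shift of a reaction energy and 0.2 kcal/mol for the change of a difference; in eight pairs out of ten the change stays at 0.4 kcal/mol or less; ranking is possible in the gas phase for 240 pairs: in the conductor-like model of toluene the ranking comes out the same in 233, opposite in none, too close to call in 7; this pair is part of that count.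

For a pair of the class that was not counted, the difference in the gas phase is kept as the estimate in the conductor-like model of toluene, with 0.4 kcal/mol either way covering eight cases out of ten; in 233 of the 240 ranked pairs the lower member stays the same; one reaction energy alone shifts by 1.7 kcal/mol in the median, at least double the 0.2 kcal/mol of a difference; the accuracy of the continuum model is not what these counts test.

The rule, applied to this pair, misses by 0.2 kcal/mol, within the 0.4 kcal/mol allowed; and the isopropoxy member keeps the lower reaction energy from the gas phase to the conductor-like model of toluene.

How often such an estimate holds was counted on some computed cases of the class; for further cases it may hold less often.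

For steps of this kind the more reliable ωB97M-V/def2-TZVP puts the gas-phase reaction energy about 5 kcal/mol lower than B3LYP-D3(BJ)/def2-SVP does.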